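Which bonds change in the step `C[C:2]#[N+:1][CH2-:3].CN(C)[C:9]#[N:6]>>CN(C)[C:9]1=[N:6][CH2:3][N:1]=[C:2]1C`, what is its barrier, and what margin belongs to a further step of its class? In the left-hand molecule a methyl group sits on C2, which is triply bonded to N1; N1 bears the formal positive charge, and its other neighbour, the methylene end C3, bears the formal negative charge. In the right-hand molecule a dimethylamino group sits on C9, which is triply bonded to the terminal nitrogen N6. The step drawn here, read from left to right, is a 1,3-dipolar cycloaddition of a nitrile ylide to a cyano group. Two bonds form: C2-C9 joins the methyl-bearing carbon of the ylide to the amino-bearing carbon of the cyano group, and C3-N6 joins the methylene end to the cyano nitrogen. In the same step C9-N6 drops to a double bond. The new ring has five members: C2 now bears a double bond to N1, C9 a double bond to N6, and C3 stands as a methylene between the two nitrogens, with no formal charge left. The two barriers told here count from the separated molecules; in this class two molecules meet at the saddle point; all at B3LYP-D3(BJ)/def2-SVP, geometries and harmonic frequencies too, as ideal gases at 298.15 K and 1 atm each. To reach a free energy of activation the electronic barrier is corrected for zero-point energy, for thermal enthalpy and, through minus the temperature times its change, for entropy. +13.4 kcal/mol: that is the correction of this step, whose barrier is 9.3 kcal/mol in electronic energy and 22.7 kcal/mol in free energy. Two molecules become one unit at the saddle point, so free motion turns into vibration: the entropy term alone comes to +12.8 kcal/mol. +13.3 kcal/mol is the median correction over 34 of the class's steps, and +12.7 kcal/mol to +14.2 kcal/mol holds four in five of them; the step told here lies inside that range. Expect a further step's barrier in free energy to be its electronic barrier plus 13.3 kcal/mol, with a margin of 0.9 kcal/mol, as in at least four of five counted steps of the class. The rule's answer for this step is 22.6 kcal/mol, the calculated barrier 22.7 kcal/mol; they part by 0.1 kcal/mol: inside the margin.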